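For the step `CC(C)(C(F)(F)F)[C:6]#[CH:5].C1CO[BH:8]O1>>CC(C)(C(F)(F)F)[C:6](=[CH2:5])[B:8]1OCCO1`, which bonds are new, which are gone, and where does the step stand in its class? The alkyne `[CH:5]#[C:6]C(C)(C)C(F)(F)F` ends in C5, which bears one hydrogen. Its other alkyne carbon, C6, bears a carbon that carries two methyl groups and a trifluoromethyl group. The borane `[BH:8]1OCCO1` is a five-membered ring of one boron, two oxygens and two methylene carbons. In that molecule B8 stands between the two oxygens and bears H8. The step drawn here, read from left to right, is a hydroboration of an alkyne by a free monomeric borane, boron and hydrogen adding to one side over four centres. On the product side stands the alkene `[CH2:5]=[C:6]([B:8]1OCCO1)C(C)(C)C(F)(F)F`. Two bonds are new there: C6-B8 forms, and C5-H8 forms. One bond is gone: B8-H8 breaks, as H8 passes from B8 to C5. C6-C5, drawn triple in the alkyne, is drawn double in the alkene. In the alkene, C6 bears the boron ring and the carbon with the methyl and trifluoromethyl groups, and C5 is a methylene end with the former H8 and the hydrogen it bore in the alkyne. Only the level of the energy changes: the geometries are those of B3LYP-D3(BJ)/def2-SVP; electronic energies in the gas phase are used throughout; by reaction energy is meant the difference between the separate, relaxed molecules of the two sides. From M06-2X/def2-TZVP to ωB97M-V/def2-TZVP this step's reaction energy goes from -46.5 kcal/mol to -48.4 kcal/mol, a shift of -1.9 kcal/mol. Among the 104 steps counted for this class, the shift has its median at -1.9 kcal/mol; -2.3 kcal/mol to -1.4 kcal/mol holds eight of ten; this step, one of those counted, lies inside that span. On a further step of the class, the reaction energy at ωB97M-V/def2-TZVP is estimated as the one at M06-2X/def2-TZVP less 1.9 kcal/mol, with a margin of 0.5 kcal/mol, as far as that span reaches from the median; the margin tells how well the one level can stand in for the other in this class, not how accurate either is. Worked on this step, -46.5 kcal/mol less 1.9 kcal/mol makes -48.4 kcal/mol: the value at ωB97M-V/def2-TZVP, to the tenth.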